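`C[CH:8]([CH3:7])[S@+:5](C)[CH-:4]c1ccco1`

In the ylide, S5 bears a positive formal charge and C4 a negative one. S5 carries a methyl group, C4 and C8. C4 carries one hydrogen and a furan ring, and C8 carries a methyl group, a hydrogen and C7. C7 is a methyl carbon, and one of its hydrogens is named H7. The step is drawn as `C[CH:8]([CH3:7])[S@+:5](C)[CH-:4]c1ccco1>>C[CH:8]=[CH2:7].C[S:5][CH2:4]c1ccco1`. The step drawn here, read from left to right, is an alpha',beta elimination of a free sulfonium ylide over five centres, the ylide carbon taking the beta hydrogen, giving an alkene and a sulfide. Read from the drawing, H7-C4 forms, H7-C7 breaks and C8-S5 breaks, while C7-C8 rises to a double bond. How high is the saddle point that connects these structures? How does the quoted number depend on the kind of energy and on the point from which it is counted?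

In this paragraph, unless something else is named, barriers are counted from the reactant at its lowest located minimum and given in electronic energy, in the gas phase, at ωB97M-V/def2-TZVP//B3LYP-D3(BJ)/def2-SVP. On this footing, the calculation finds a 24.9 kcal/mol barrier in electronic energy above the reactant at its lowest located minimum at ωB97M-V/def2-TZVP//B3LYP-D3(BJ)/def2-SVP in the gas phase. Each further kind of energy gives the same saddle point another number. Zero-point energy brings a 22.3 kcal/mol barrier in electronic energy with zero-point energy above the reactant at its lowest located minimum at ωB97M-V/def2-TZVP//B3LYP-D3(BJ)/def2-SVP in the gas phase. For enthalpy, the value is a 22.0 kcal/mol barrier in enthalpy above the reactant at its lowest located minimum at ωB97M-V/def2-TZVP//B3LYP-D3(BJ)/def2-SVP in the gas phase. Free energy comes out as a 22.6 kcal/mol barrier in free energy (harmonic, 1 atm) above the reactant at its lowest located minimum at ωB97M-V/def2-TZVP//B3LYP-D3(BJ)/def2-SVP in the gas phase.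

The treatment of low modes after Grimme places the entropy of each vibration between that of a harmonic oscillator and that of a free rotor, the softer vibrations lying closer to the rotor, and it leaves zero-point energy and enthalpy harmonic. This treatment yields a 22.5 kcal/mol barrier in free energy (low modes after Grimme, 1 atm) above the reactant at its lowest located minimum at ωB97M-V/def2-TZVP//B3LYP-D3(BJ)/def2-SVP in the gas phase. The standard state is the next choice. One setting gives a 22.6 kcal/mol barrier in free energy (harmonic, 1 M) above the reactant at its lowest located minimum at ωB97M-V/def2-TZVP//B3LYP-D3(BJ)/def2-SVP in the gas phase, and the other gives a 22.5 kcal/mol barrier in free energy (low modes after Grimme, 1 M) above the reactant at its lowest located minimum at ωB97M-V/def2-TZVP//B3LYP-D3(BJ)/def2-SVP in the gas phase.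

From where is the barrier counted? The step starts from one molecule, so no complex of two partners enters the question. The path itself, however, ends on its reactant side in a minimum, and that minimum is a starting point of its own. From there, the saddle point carries a 21.3 kcal/mol barrier in electronic energy above the minimum at the reactant end of the path at ωB97M-V/def2-TZVP//B3LYP-D3(BJ)/def2-SVP in the gas phase.

Where does the step lead? The step shows a reaction energy of -24.4 kcal/mol in electronic energy between the minima at the two ends of the path at ωB97M-V/def2-TZVP//B3LYP-D3(BJ)/def2-SVP in the gas phase. It also shows a reaction energy of -27.0 kcal/mol in electronic energy between the minima at the two ends of the path at B3LYP-D3(BJ)/def2-SVP in the gas phase.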